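Look at the groups on the reacting atoms in the step as drawn: `COC/[C:9](C)=[S+:5]/[O-:6].CC(=O)[C:4]#[CH:1]>>COC[C@@:9]1(C)[S:5][O:6][C:4](C(C)=O)=[CH:1]1`. As drawn, from left to right, this step is a 1,3-dipolar cycloaddition of a sulfine (a thiocarbonyl oxide) to an alkyne.

C9, the carbon of the sulfine, carries a methyl group and a methoxymethyl group and has no hydrogen. Its double bond goes to S5, which bears a formal positive charge, and S5 holds O6, which bears a formal negative charge. The sulfine thus brings three reacting atoms in a row, C9, S5 and O6, with carbon at one end and oxygen at the other. The partner is a small ketone with a terminal alkyne. C1 is the alkyne end and carries one hydrogen. C4 is the inner alkyne carbon and carries the acetyl group, joined to it through the carbonyl carbon.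

Two bonds form between the molecules: C9-C1 and O6-C4. The carbon end of the sulfine meets the hydrogen-bearing alkyne carbon, and the oxygen end meets the acetyl-bearing alkyne carbon. C9-S5 drops to a single bond. C1-C4, a triple bond in the alkyne, is a double bond in the product. S5-O6 is drawn as a single bond on both sides, and S5 and O6 are drawn neutral in the product.

The new ring is C9, S5, O6, C4, C1, with sulfur and oxygen as neighbours in it. C9 is now a stereocentre, drawn with one configuration, bearing methyl, methoxymethyl, S5 and C1. C4 bears the acetyl group and O6, and C1 keeps its hydrogen.

Counted from the separated molecules: electronic energies, gas phase, geometries from B3LYP-D3(BJ)/def2-SVP throughout. 9.0 kcal/mol at B3LYP-D3(BJ)/def2-SVP, 20.4 kcal/mol at ωB97M-V/def2-TZVP: this step's barrier moves by +11.4 kcal/mol between the two. Eight of ten of the 511 steps of its class computed alike show a move between +9.5 kcal/mol and +11.7 kcal/mol, with a median of +10.6 kcal/mol: this step lies inside that span. For a next step of this class computed alike: add the class's median to the barrier at B3LYP-D3(BJ)/def2-SVP and allow for 1.1 kcal/mol: so near the sum came to the barrier at ωB97M-V/def2-TZVP in eight of ten or more of these steps. On this step itself 9.0 kcal/mol with the median added gives 19.6 kcal/mol, 0.8 kcal/mol from the 20.4 kcal/mol at ωB97M-V/def2-TZVP: within that allowance.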